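Seeing the structures, the forecaster thought of the four nitrogens in the six-membered ring before anything else. The step as drawn is `CC(=O)N(C)[c:7]1[n:8][n:4][cH:9][n:10][n:6]1.[CH:5]#[CH:1]>>CC(=O)N(C)[C@:7]12[N:8]=[N:4][C@H:9]([N:10]=[N:6]1)[CH:1]=[CH:5]2`. The step drawn here, read from left to right, is a Diels-Alder reaction of an azine with an alkyne. Partner A is `CC(=O)N(C)[c:7]1[n:8][n:4][cH:9][n:10][n:6]1`, which bears N4, N6, C7, N8, C9 and N10, and partner B is `[CH:5]#[CH:1]`, which bears C1 and C5.

Read off the drawing, C7 carries the amide nitrogen with its methyl and acetyl groups, and C9 carries a hydrogen. N6 and N8 flank C7, while N4 and N10 flank C9. The new bonds C7-C5 and C9-C1 form, C5-C1 drops from a triple to a double bond, and N6-N10 and N8-N4 rise to double bonds in the product. C7 and C9 become the junction carbons of a bicycle: two of its bridges each hold two nitrogens, and the third holds C1 and C5.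

The forecaster reasoned that the ring nitrogens would pull density away from the ring carbons, so the ring should accept electrons from partner B. It thought partner B a sluggish partner for such a ring. The forecaster argued that the amide nitrogen on C7 would give lone-pair density back to the ring, and that this should push the barrier up. The forecaster inferred its figure for the barrier from these points.

The forecaster expected the two new bonds to differ at the transition state. It reasoned that donation would enrich C7 (probably a mistake, as such donation goes mainly to N6, N8 and C9), and that C7-C5 should stay the longer bond. On that premise the forecaster judged C9, with only its hydrogen, to be the more electrophilic end, probably wrongly, since C7 is the more electron-poor carbon, and it expected C9-C1 to be the shorter bond. The forecaster pictured an exothermic step with both new bonds still long at the saddle point, and it expected an early transition state.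

Now the calculation. The path has a single stage. On the amide side the optimised structure has C7-C5 at 2.22 Å at the transition state. The forecast of 2.32 Å for C7-C5 turned out 0.10 Å too long, which counts as a hit. At the carbon bearing the hydrogen it has C9-C1 at 2.06 Å. The forecast of 2.18 Å for C9-C1 turned out 0.12 Å too long, which counts as a hit. The other end of the path closes the pair with C7-C5 at 1.49 Å at the product end of the path and C9-C1 at 1.48 Å.

Next comes the bonding, where the charges are IAO charges and the bond orders are of Wiberg's kind, in the IAO basis, at B3LYP-D3(BJ)/def2-SVP. The new links show C7-C5 with a bond order of 0.29 at the transition state and C9-C1 with a bond order of 0.38. In the ring itself the calculation has N6-N10 with a bond order of 1.61 and N8-N4 with a bond order of 1.61. The link between the two carbons of partner B shows C5-C1 with a bond order of 2.52. C7-C5 stands at 28% of its change in bond order, and C9-C1 stands at 36% of its change in bond order. On average the two forming bonds stand at 32% of their change in bond order. The pair of new bonds comes with a synchronicity of 0.88 at the transition state. The blind forecast that the transition state would be early holds: the saddle point is early.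

The orbitals of the two molecules include the HOMO of partner B at -8.0 eV at B3LYP-D3(BJ)/def2-SVP and the LUMO of partner A at -3.1 eV at B3LYP-D3(BJ)/def2-SVP. The gap from the HOMO of partner B to the LUMO of partner A at B3LYP-D3(BJ)/def2-SVP, 4.8 eV, is smaller than the gap from the HOMO of partner A to the LUMO of partner B at B3LYP-D3(BJ)/def2-SVP, 7.6 eV. Between the two molecules, partner B has given up 0.06 e of charge at the transition state, and partner A has taken up 0.06 e of charge at the transition state.

That leaves the energy. Unless something else is named, an energy here is an electronic energy at ωB97M-V/def2-TZVP on geometries from B3LYP-D3(BJ)/def2-SVP in the gas phase and a barrier is counted from the separated molecules. The step as a whole carries a reaction energy of -36.2 kcal/mol in electronic energy between the separate, relaxed molecules of the two sides at ωB97M-V/def2-TZVP//B3LYP-D3(BJ)/def2-SVP in the gas phase. For the climb itself, keeping the structures of the saddle point and of the minima on both sides as B3LYP-D3(BJ)/def2-SVP gave them, the barrier in electronic energy above the separated molecules in the gas phase is 14.5 kcal/mol at B3LYP-D3(BJ)/def2-SVP, 12.5 kcal/mol at B3LYP-D3(BJ)/6-31G(d), 14.3 kcal/mol at M06-2X/6-31G(d), 18.7 kcal/mol at ωB97X-D/6-311+G(d,p) and 17.8 kcal/mol at ωB97M-V/def2-TZVP. The blind forecast of 25.0 kcal/mol for the barrier in electronic energy above the separated molecules at ωB97M-V/def2-TZVP//B3LYP-D3(BJ)/def2-SVP in the gas phase turned out 7.2 kcal/mol too high.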